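`FC(F)(F)[C:5]1=[CH:6][C@H:1]2O[C@@H:9]1[CH:3]=[CH:7]2`

I look at the groups first. The trifluoromethyl group sits on C5. Its neighbour C6 carries a hydrogen. C1 and C9 are the bridgeheads, joined through the oxygen, and each carries a hydrogen too. C6 is bonded to C1, C5 is bonded to C9, and C3 and C7 hold the other double bond.

Here is the step as drawn: `FC(F)(F)[C:5]1=[CH:6][C@H:1]2O[C@@H:9]1[CH:3]=[CH:7]2>>FC(F)(F)[C:5]#[CH:6].o1[cH:1][cH:7][cH:3][cH:9]1`.

As drawn, from left to right, this step is a retro-Diels-Alder loss of an alkyne from a 7-oxanorbornadiene to a furan.

What must change? C1-C6 breaks. C9-C5 breaks. C5-C6 rises to a triple bond. That leaves a five-membered ring of C1, C7, C3, C9 and the oxygen.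

Now the expectations from the structures. The forecaster reasoned that two lost sigma bonds would stand against a regained furan ring. It reasoned that forming an alkyne would be less favourable than forming an alkene. The forecaster argued that furan would be a poor diene in the forward direction. The forecaster concluded that the products should lie slightly above the reactant. The forecaster thought that the stabilisation of the furan would develop early along the path. That should ease the climb.

I need numbers now. Energies are given in electronic energy at ωB97M-V/def2-TZVP//B3LYP-D3(BJ)/def2-SVP in the gas phase, unless something else is named, and a barrier is counted from the reactant at its lowest located minimum.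

How high is the saddle point? The calculation finds a barrier in electronic energy above the reactant at its lowest located minimum at ωB97M-V/def2-TZVP//B3LYP-D3(BJ)/def2-SVP in the gas phase that comes to 41.0 kcal/mol. The blind forecast of 32.0 kcal/mol for the barrier in electronic energy above the reactant at its lowest located minimum at ωB97M-V/def2-TZVP//B3LYP-D3(BJ)/def2-SVP in the gas phase was 9.0 kcal/mol too low.

Where do I count from? The path has a minimum at its reactant end. From that starting point I have a barrier in electronic energy above the minimum at the reactant end of the path at ωB97M-V/def2-TZVP//B3LYP-D3(BJ)/def2-SVP in the gas phase that comes to 41.0 kcal/mol.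

Next I keep the structures and change the method. Keeping the structures of the saddle point and of the minima on both sides as B3LYP-D3(BJ)/def2-SVP gave them, the barrier in electronic energy above the reactant at its lowest located minimum in the gas phase is 35.4 kcal/mol at B3LYP-D3(BJ)/def2-SVP, 36.8 kcal/mol at B3LYP/6-31G(d), 39.3 kcal/mol at M06-2X/6-31G(d) and 41.0 kcal/mol at ωB97M-V/def2-TZVP.

I take the geometry's own level as my reference. In electronic energy in the gas phase, the change from B3LYP-D3(BJ)/def2-SVP to B3LYP/6-31G(d)//B3LYP-D3(BJ)/def2-SVP raises the barrier, counted from the reactant at its lowest located minimum, by 1.4 kcal/mol. In electronic energy in the gas phase, the change from B3LYP-D3(BJ)/def2-SVP to M06-2X/6-31G(d)//B3LYP-D3(BJ)/def2-SVP raises the barrier, counted from the reactant at its lowest located minimum, by 3.9 kcal/mol.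

Last I change the medium. Two solvents, two models each. First, going from the gas phase to a conductor-like polarizable continuum model of toluene at B3LYP-D3(BJ)/def2-SVP, in electronic energy, moves the barrier, counted from the reactant at its lowest located minimum, by 0.2 kcal/mol, which counts as about the same. Then, going from the gas phase to the SMD (solvation model based on density) continuum model of toluene at B3LYP-D3(BJ)/def2-SVP, in electronic energy, raises the barrier, counted from the reactant at its lowest located minimum, by 1.2 kcal/mol. Next, going from the gas phase to a conductor-like polarizable continuum model of acetonitrile at B3LYP-D3(BJ)/def2-SVP, in electronic energy, moves the barrier, counted from the reactant at its lowest located minimum, by 0.4 kcal/mol, which counts as about the same. Finally, going from the gas phase to the SMD (solvation model based on density) continuum model of acetonitrile at B3LYP-D3(BJ)/def2-SVP, in electronic energy, raises the barrier, counted from the reactant at its lowest located minimum, by 1.3 kcal/mol.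

Where does the step lead? I get a 14.6 kcal/mol reaction energy in electronic energy between the minima at the two ends of the path at B3LYP-D3(BJ)/def2-SVP in the gas phase. I also get an 18.2 kcal/mol reaction energy in electronic energy between the minima at the two ends of the path at ωB97M-V/def2-TZVP//B3LYP-D3(BJ)/def2-SVP in the gas phase. Next comes a 21.4 kcal/mol reaction energy in electronic energy between the separate, relaxed molecules of the two sides at ωB97M-V/def2-TZVP//B3LYP-D3(BJ)/def2-SVP in the gas phase. The blind forecast of 9.0 kcal/mol for the reaction energy in electronic energy between the separate, relaxed molecules of the two sides at ωB97M-V/def2-TZVP//B3LYP-D3(BJ)/def2-SVP in the gas phase was 12.4 kcal/mol too low.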